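Which groups sit on the reacting atoms of `[H]/N=C(/N)[N+:9](N)([O-:2])[CH2:7]C>>[H]/N=C(/N)[N:9](N)[O:2][CH2:7]C`? N9 is a four-bonded nitrogen with a formal positive charge. It bears O2, an amino group, an ethyl group through C7, and a carbon that also carries an imine nitrogen and a second amino group. O2 is bonded to N9 alone and holds a formal negative charge. C7 is a methylene carbon, bonded to N9 and to a methyl group.

In this step, as in every member of its class, a carbon-oxygen bond forms and a carbon-nitrogen bond breaks; the members are steps that start from one molecule, all from a public data set and recomputed here. Of a structure only the changing bonds, and which of them have an atom in common, decide on membership; 10 non-hydrogen atoms is the largest member's size.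

Which bonds change, and between which atoms? Two bonds change, and C7 is the atom they share. C7-N9 breaks, which takes the ethyl group off the charged nitrogen, and C7-O2 forms in the same step. The ethyl group passes from N9 to the neighbouring O2.

What is new in the product `[H]/N=C(/N)[N:9](N)[O:2][CH2:7]C`? It is the ethoxy group on N9: O2 now bears C7 and has no formal charge, and N9 is a neutral nitrogen with three bonds.

Barriers from the minimum at the reactant end of the path, in electronic energy, in the gas phase, on geometries optimised at B3LYP-D3(BJ)/def2-SVP.

This step's barrier is 62.0 kcal/mol at M06-2X/def2-TZVP and 59.4 kcal/mol at ωB97M-V/def2-TZVP: it moves by -2.6 kcal/mol. That move has a median of -2.1 kcal/mol in its class (145 steps computed alike) and runs from -3.2 kcal/mol to +0.1 kcal/mol in eight of ten: this step lies inside that span. A median move of -2.1 kcal/mol is less than the scatter around it: the allowance counts for more than the median; what carries over to a next step computed alike is the barrier at M06-2X/def2-TZVP plus the class's median, with an allowance of 2.2 kcal/mol, as an estimate of the barrier at ωB97M-V/def2-TZVP: in the class itself that held for eight of ten or more of the steps. Taken as it is, this step's barrier at M06-2X/def2-TZVP misses the one at ωB97M-V/def2-TZVP by 2.6 kcal/mol; with the median added the sum reads 59.9 kcal/mol and misses by 0.5 kcal/mol: within the allowance. The 145 steps counted include this step.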